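`O=[C:8]1[C@@H:4]2[C@H](F)C[C@@H:9]([CH:1]=[CH:6]2)[O:5]1`

Beside C4 in `O=[C:8]1[C@@H:4]2[C@H](F)C[C@@H:9]([CH:1]=[CH:6]2)[O:5]1>>O=[C:8]=[O:5].F[C@@H]1C[CH:9]=[CH:1][CH:6]=[CH:4]1` sits a carbon bearing a fluorine, and beside C9 sits a methylene. The step drawn here, read from left to right, is a retro-Diels-Alder loss of carbon dioxide from the bicyclic adduct of a 2-pyrone and an alkene. C4 and C9 are the two bridgeheads of the reactant, each with one hydrogen, and three bridges of two atoms run between them. One is the ester, made of C8 with its carbonyl oxygen and O5, with C8 on C4 and O5 on C9. The second is the alkene, with C6 on C4 and C1 on C9. The third is the pair of carbons already named, the fluorine-bearing carbon joined to the methylene. Two bonds break: C4-C8, which ties the carbonyl carbon to one bridgehead, and C9-O5, which ties the ester oxygen to the other. C8 passes off with O5 as carbon dioxide, in which O5-C8 rises to a double bond. In the fluorinated cyclohexadiene, C4-C6 and C1-C9 each rise to a double bond, and C6-C1 drops to a single bond. No structure was relaxed in a solvent model: each such model acts on the gas-phase geometries as they are; barriers are told in electronic energy, at B3LYP-D3(BJ)/def2-SVP; each barrier stands above the reactant at its lowest located minimum. In the gas phase this step's barrier is 31.6 kcal/mol; in a conductor-like polarizable continuum model of toluene it is 30.5 kcal/mol: a change of -1.1 kcal/mol. With 400 steps of this class counted, the same change of medium shifts the barrier by -0.9 kcal/mol in the median, and by -1.2 kcal/mol to -0.3 kcal/mol in eight of ten; this step belongs to those counted and lies within that span. As for a further step of this class, the barrier in the conductor-like model of toluene is estimated as the one in the gas phase less 0.9 kcal/mol; the margin that goes with the estimate is 0.6 kcal/mol, the farthest that the span runs from its median; the margin tells how well the one medium's barrier can stand in for the other's, nothing on the continuum model's accuracy; with 0.6 kcal/mol of margin on 0.9 kcal/mol, eight cases of ten share the sign of the shift, while its size runs from -1.2 kcal/mol to -0.3 kcal/mol. Taking this step as the case, 31.6 kcal/mol less 0.9 kcal/mol is 30.7 kcal/mol; the barrier computed in the conductor-like model of toluene is 30.5 kcal/mol, and that leaves 0.2 kcal/mol, inside the margin; without the 0.9 kcal/mol of the rule the gap is 1.1 kcal/mol. B3LYP-D3(BJ)/def2-SVP puts this step's gas-phase barrier too low: on the same geometries ωB97M-V/def2-TZVP gives 38.6 kcal/mol.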